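`C/[C:8](O)=[C:1](\O)[C:6]([CH:7]=O)=[CH2:9]`

C8 carries a methyl group and a hydroxyl group, and a double bond joins it to C1, which bears a second hydroxyl group. C1 is bonded to C6. C6 carries the formyl carbon C7 and a double bond to the methylene end C9. The reaction as drawn is `C/[C:8](O)=[C:1](\O)[C:6]([CH:7]=O)=[CH2:9]>>C[C:8](O)([CH:7]=O)[C:1](O)=[C:6]=[CH2:9]`.

What has to happen? C8-C7 forms and C6-C7 breaks, so the formyl carbon moves from C6 to C8. C1-C8 drops to a single bond and C1-C6 rises to a double bond. In the drawn product C1, C6 and C9 form an allene, and C8 is a quaternary carbon that holds the methyl group, a hydroxyl group and the formyl group.

What would one expect from these structures? The forecaster reasoned that such a shift across one double bond would be disfavoured by the orbitals. It reasoned that C7 would have to bridge C6 and C8 in a triangular arrangement. The forecaster expected the two hydroxyl groups to help once C6-C7 loosened. It thought that the methyl and hydroxyl groups on C8 would retard the forming of C8-C7. The forecaster concluded that the breaking of C6-C7 would run ahead of the forming of C8-C7. It reasoned that C7 would sit roughly midway between C6 and C8 at the energy peak. The forecaster concluded that the transition state would be central. It pictured a stretched stage with C7 largely detached before closing onto C8. The forecaster expected a path in two stages through one transition state.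

Unless something else is named, an energy here is an electronic energy at B3LYP-D3(BJ)/def2-SVP in the gas phase, and a barrier is counted from the minimum at the reactant end of the path. By bond order is meant the Wiberg bond order in the IAO basis. On the computed path the atoms to watch are C7, C8 and C6: at 26% of the stretch of the path in which the bonds change the electronic energy at B3LYP-D3(BJ)/def2-SVP in the gas phase is 26.8 kcal/mol above the minimum at the reactant end of the path, with C8-C7 at 2.66 Å (bond order 0.04), C6-C7 at 1.50 Å (0.96).

Where does the transition state lie? The transition state lies at 76% of the stretch of the path in which the bonds change. The blind forecast that the transition state would be central holds: the two forming and breaking bonds have made 55% of their change in bond order at the transition state, on average: by that measure (under 40% early, over 60% late) it is central; where it lies on the way, in per cent of the stretch, is another measure.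

Do C8-C7 and C6-C7 change together or one after the other? For the forming bond, C8-C7 reaches half of its change at 68% of the stretch of the path in which the bonds change. For the breaking bond, C6-C7 reaches half of its change at 81% of that stretch. At the transition state, C6-C7 is less advanced than C8-C7. Concerning the sequence, the blind forecast that C6-C7 would change before C8-C7 along the path is one that the numbers lean against: they put C8-C7 ahead, though not by enough on every measure for a firm call.

How many stages does the path have? The forecast that the path would run in two stages does not hold: the path runs in one stage.

How high is the barrier? The calculation arrives at a 66.5 kcal/mol barrier in electronic energy above the minimum at the reactant end of the path at ωB97M-V/def2-TZVP//B3LYP-D3(BJ)/def2-SVP in the gas phase. The path's own value is a 69.7 kcal/mol barrier in electronic energy above the minimum at the reactant end of the path at B3LYP-D3(BJ)/def2-SVP in the gas phase. The blind forecast of 36.0 kcal/mol for the barrier in electronic energy above the minimum at the reactant end of the path at B3LYP-D3(BJ)/def2-SVP in the gas phase came out 33.7 kcal/mol too low.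

Then come C8-C7 and C6-C7 once more: at 99% of the stretch of the path in which the bonds change the electronic energy at B3LYP-D3(BJ)/def2-SVP in the gas phase is 44.5 kcal/mol above the minimum at the reactant end of the path, with C8-C7 at 1.55 Å (bond order 0.91), C6-C7 at 2.28 Å (0.10). At 99% of that stretch the path is not yet at its end: the energy there lies 20.9 kcal/mol above the minimum at the product end of the path. The calculation gives a reaction energy in electronic energy between the minima at the two ends of the path at B3LYP-D3(BJ)/def2-SVP in the gas phase that comes to 23.6 kcal/mol.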